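The trifluoromethyl member: `C[C:2]1=[CH:4]CCCC1=O.FC(F)(F)[C:8](=[O:1])[O:9][OH:6]>>C[C@@:2]12C(=O)CCC[C@@H:4]1[O:6]2.FC(F)(F)[C:8]([OH:1])=[O:9]`. The methyl member: `C[C:2]1=[CH:4]CCCC1=O.C[C:8](=[O:1])[O:9][OH:6]>>C[C@:2]12C(=O)CCC[C@H:4]1[O:6]2.C[C:8]([OH:1])=[O:9]`.

Each of the two reactions drawn here, read from left to right, is an epoxidation of an alkene by a peracid (the Prilezhaev reaction).

Common to both reactions is the alkene partner, a cyclohexenone: a six-membered carbon ring with a ketone group, in which C2 carries a methyl group, stands next to the ketone carbon and is double-bonded to C4, and C4 carries one hydrogen. Common too is the reacting part of the peracid: C8 is double-bonded to O1 and single-bonded to O9, O9 is bonded to O6, and O6 carries H6. In each reaction, C2-O6 and C4-O6 form, so O6 bridges the two alkene carbons, and C2-C4 drops to a single bond. O6-O9 breaks and O6-H6 breaks, while H6-O1 forms. O9-C8 rises to a double bond and C8-O1 drops to a single bond. The one group that is changed stands on C8: in the trifluoromethyl member it is a trifluoromethyl group and the peracid is trifluoroperacetic acid; in the methyl member it is a methyl group and the peracid is peracetic acid. C8 forms and breaks no bond as drawn; it is joined to O9, an atom of the breaking O6-O9 bond, and to O1, the atom that takes up H6. The products are an epoxide, whose three-membered ring of C2, C4 and O6 is fused to the six-membered ketone ring, and a carboxylic acid: trifluoroacetic acid from the trifluoromethyl member, acetic acid from the methyl member.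

All barriers here are electronic energies in the gas phase; the geometries come from B3LYP-D3(BJ)/def2-SVP for both levels; the two barriers have one kind of zero: the separated molecules; two barriers that lie 1.0 kcal/mol or less apart count as too close to call. The trifluoromethyl member comes to a barrier of 6.4 kcal/mol at B3LYP-D3(BJ)/def2-SVP, the methyl member to one of 11.4 kcal/mol; the trifluoromethyl member's is the lower by 5.0 kcal/mol. At B3LYP-D3(BJ)/def2-TZVP, the trifluoromethyl member has a barrier of 8.5 kcal/mol and the methyl member one of 13.8 kcal/mol; the gap is 5.3 kcal/mol, and the lower barrier is the trifluoromethyl member's. The trifluoromethyl member's barrier moves by +2.1 kcal/mol from B3LYP-D3(BJ)/def2-SVP to B3LYP-D3(BJ)/def2-TZVP, the methyl member's by +2.4 kcal/mol; with its sign, as the methyl member's barrier less the trifluoromethyl member's, the gap reads +5.0 kcal/mol and then +5.3 kcal/mol: a move of 0.3 kcal/mol. Across 551 counted pairs of 404 reactions in this class, a barrier's move has a median size of 1.8 kcal/mol, a gap's move one of 0.5 kcal/mol, and eight of ten gaps move by no more than 1.0 kcal/mol; 390 of the pairs have a gap that is called at B3LYP-D3(BJ)/def2-SVP: at B3LYP-D3(BJ)/def2-TZVP the order is kept in 355 of these, turned round in none and too close to call in 35; this pair is one of those counted. With a further pair of the class in view, the gap at B3LYP-D3(BJ)/def2-SVP stands for the gap at B3LYP-D3(BJ)/def2-TZVP, give or take 1.0 kcal/mol in eight cases of ten; the barriers themselves move at least twice as far: 1.8 kcal/mol in the median against 0.5 kcal/mol; what is counted is how the change of level carries through a pair, not the error of either level. Worked on this pair: a move of 0.3 kcal/mol, within the 1.0 kcal/mol that eight of ten keep; the trifluoromethyl member has the lower barrier at B3LYP-D3(BJ)/def2-SVP and at B3LYP-D3(BJ)/def2-TZVP alike: the order holds.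

How often such an estimate holds was counted on some computed cases of the class; for further cases it may hold less often.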